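`C[Si](C)(C)C[n:7]1[n:2][c:1](C)[o:5][c:8]1=O>>C[Si](C)(C)C[N-:7][N+:2]#[C:1]C.O=[C:8]=[O:5]`

`C[c:1]1[n:2][n:7](-c2ccoc2)[c:8](=O)[o:5]1>>C[C:1]#[N+:2][N-:7]c1ccoc1.O=[C:8]=[O:5]`

One class holds both reactions shown: taken from left to right as drawn, either one is a loss of carbon dioxide from a 1,3,4-oxadiazol-2(3H)-one to a nitrile imine.

The single change between the two reactions is the group on N7: the (trimethylsilyl)methyl member carries a (trimethylsilyl)methyl group there, joined through its methylene carbon, and the 3-furyl member carries a 3-furyl group, joined through a carbon of the furan ring. In either member the left-hand side is one molecule, a five-membered ring of C1, N2, N7, C8 and O5, in which C8 carries a carbonyl oxygen. The right-hand side is two molecules: a nitrile imine, an open chain of C1, N2 and N7 with a positive formal charge on N2 and a negative one on N7, and carbon dioxide, built from C8, O5 and the carbonyl oxygen. Two ring bonds are gone, C1-O5 and N7-C8. No bond joins two atoms that were unconnected on the left-hand side; C1-N2 rises to a triple bond and C8-O5 rises to a double bond. The changed group stands directly on N7 on both sides: on the left-hand side N7 is a ring atom that holds the breaking N7-C8 bond, and on the right-hand side N7 is the negatively charged end of the chain.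

The four reaction energies are computed at B3LYP-D3(BJ)/def2-SVP for the gas phase; a difference of 1.0 kcal/mol or less is too close to call; above that, the lower reaction energy is the more negative or less positive one; either member's reaction energy is a difference between the separate, relaxed molecules of the two sides: right-hand side less left-hand side; the four numbers rest on the structures optimised at B3LYP-D3(BJ)/def2-SVP, on which the harmonic frequencies are computed at the same level; in the free energies the temperature is 298.15 K and each molecule is an ideal gas at 1 atm; two product molecules have more free motion than the one reactant had, and only the free energy counts that gain of entropy. In electronic energy the (trimethylsilyl)methyl member shows a reaction energy of 50.4 kcal/mol, the 3-furyl member one of 45.9 kcal/mol, so that the 3-furyl member lies 4.5 kcal/mol lower. In free energy the reaction energy of the (trimethylsilyl)methyl member is 34.0 kcal/mol and that of the 3-furyl member 29.6 kcal/mol: the 3-furyl member is lower in reaction energy by 4.4 kcal/mol. The 3-furyl member's reaction energy less the (trimethylsilyl)methyl member's equals the energy of an exchange on paper, in which the 3-furyl member's reaction runs forwards and the (trimethylsilyl)methyl member's backwards. The step from electronic energy to free energy changes the reaction energy of the (trimethylsilyl)methyl member by -16.4 kcal/mol and that of the 3-furyl member by -16.3 kcal/mol; the difference between the two changes by 0.1 kcal/mol, from -4.5 kcal/mol to -4.4 kcal/mol. For 86 pairs from 41 reactions of the class, a pair's difference changes by a median of 0.3 kcal/mol, against 16.4 kcal/mol for a reaction energy alone, both as sizes; in eight pairs out of ten the change is 0.7 kcal/mol or less; 49 pairs can be ranked in electronic energy, and in free energy the ranking is unchanged in 44, reversed in none and lost, as too close, in 5; that count includes this pair. On a further pair from this class, no correction is applied: the difference in electronic energy is taken over in free energy, and eight times out of ten that misses by 0.7 kcal/mol or less; in 44 of the 49 ranked pairs the lower member stays the same; the 0.3 kcal/mol of a difference compares with 16.4 kcal/mol for a reaction energy on its own: at least double; whether the harmonic treatment is right in itself, these counts do not say. The rule, applied to this pair, misses by 0.1 kcal/mol, within the 0.7 kcal/mol allowed; and the 3-furyl member keeps the lower reaction energy from electronic energy to free energy.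

How often such an estimate holds was counted on some computed cases of the class; for further cases it may hold less often.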